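Notes on one step, for later. What the forecaster had to go on: the structures, the bonds that change, the level and the medium. What it lacked: every number from the calculation. So start where it started, with the drawing.

The step as drawn: `CN(C)C(=O)c1cc[c:9]([C:2](=O)[N:3]=[N+:7]=[N-:6])cc1>>CN(C)C(=O)c1cc[c:9]([N:3]=[C:2]=O)cc1.[N:7]#[N:6]`.

The step drawn here, read from left to right, is a Curtius rearrangement.

Read the left side atom by atom. A benzene ring carries two groups in para position: the dimethylamide group on one end and, on C9, the carbonyl carbon C2. C2 holds its oxygen and N3, and N3 opens a chain of three nitrogens, N3, N7 and N6. Now the right side. C9 holds N3 directly, N3 is doubly bonded to C2, and C2 is doubly bonded to oxygen. N7 and N6 stand apart as dinitrogen. The dimethylamide group is drawn the same on both sides. So C9-C2 breaks, N3-N7 breaks and C9-N3 forms: two bonds break and one forms. C2-N3 rises to a double bond. N7-N6 is drawn double on the left and triple on the right.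

From here on, the forecaster's reasoning. The forecaster reasoned that the azide must be activated by stretching N3-N7 while the migrating ring starts to bond to N3. It judged the dimethylamide group to be mildly withdrawing through the ring. That group should make the aryl ring a slightly poorer migrant and should nudge the barrier up a little. The forecaster expected N3-N7 to be stretched but not yet broken at the saddle point. It expected C9-C2 to be only moderately elongated because the aryl shift should trail the departure of dinitrogen. The forecaster concluded that the transition state would be central because both breaking bonds should be partly gone and C9-N3 still long.

Now the calculation, energies first. Barriers are counted from the reactant at its lowest located minimum; unless something else is named they are given in electronic energy, in the gas phase, at ωB97M-V/def2-TZVP//B3LYP-D3(BJ)/def2-SVP. The step as a whole carries a reaction energy of -53.3 kcal/mol in electronic energy between the separate, relaxed molecules of the two sides at ωB97M-V/def2-TZVP//B3LYP-D3(BJ)/def2-SVP in the gas phase. For the height of the saddle point, the calculation gives a 31.8 kcal/mol barrier in electronic energy above the reactant at its lowest located minimum at ωB97M-V/def2-TZVP//B3LYP-D3(BJ)/def2-SVP in the gas phase. The blind forecast of 29.5 kcal/mol for the barrier in electronic energy above the reactant at its lowest located minimum at ωB97M-V/def2-TZVP//B3LYP-D3(BJ)/def2-SVP in the gas phase lies 2.3 kcal/mol under the calculated value.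

Next the geometry, starting with the bond between the ring and the carbonyl carbon. The optimised structures have C9-C2 at 1.49 Å at the reactant end of the path and C9-C2 at 1.56 Å at the transition state. The forecast of 1.72 Å for C9-C2 is 0.16 Å longer than the calculated value.

Then the bond inside the nitrogen chain, with N3-N7 at 1.24 Å at the reactant end of the path and N3-N7 at 1.76 Å at the transition state. The forecast of 1.68 Å for N3-N7 is 0.08 Å shorter than the calculated value and counts as a hit.

The forming bond stands with C9-N3 at 2.12 Å, against C9-N3 at 1.39 Å at the product end of the path.

To see how far each bond has come, lengths are awkward, so switch to bond orders. Bond orders are Wiberg bond orders in the IAO basis and charges are IAO charges, at B3LYP-D3(BJ)/def2-SVP. The three drawn changes carry C9-C2 with a bond order of 0.80 at the transition state, N3-N7 with a bond order of 0.52 and C9-N3 with a bond order of 0.18. The bond order of N3-N7 at the transition state, 0.52, is smaller than that of C9-C2, 0.80. Two other bonds on the path carry C2-N3 with a bond order of 1.41 at the transition state and N7-N6 with a bond order of 2.85.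

Charges on the nitrogen chain, each atom beside its own starting value: the calculation has 0.36 e on N7 at the reactant end of the path and 0.15 e on N7 at the transition state. Its neighbour goes with -0.32 e on N3 at the reactant end of the path and -0.26 e on N3 at the transition state.

Now the progress of each drawn bond. For the forming bond, C9-N3 has covered 16% of the way to its product bond order. On the carbonyl side of the ring, C9-C2 has covered 22% of the way to its product bond order. In the nitrogen chain, N3-N7 has covered 64% of the way to its product bond order. At the transition state, C9-C2 is less advanced than N3-N7, and at the transition state, C9-N3 is less advanced than N3-N7. The spread among the three comes as a synchronicity of 0.56 at the transition state. The three forming and breaking bonds have made 34% of their change in bond order on average at the transition state.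

On where the saddle point sits along the path, the blind forecast that the transition state would be central does not hold: the saddle point is early.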